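`C[Si](C)(C)[C:1]1=[C:5](Cl)[CH2:4][S:8](=O)(=O)[CH2:2]1`

Let us begin with what the drawing gives us before anyone reaches for a number. The reactant is a five-membered ring. Sulfur S8 carries its two oxygens and has a methylene carbon on each side, C2 and C4. The remaining two ring atoms, C1 and C5, are joined by the ring double bond. C1 carries the trimethylsilyl group and C5 carries the chlorine, so both substituents stand on the alkene carbons. C2 and C4, the carbons bonded to sulfur, carry only hydrogen.

On the board we write the step as `C[Si](C)(C)[C:1]1=[C:5](Cl)[CH2:4][S:8](=O)(=O)[CH2:2]1>>C[Si](C)(C)[C:1]([C:5](Cl)=[CH2:4])=[CH2:2].O=[S:8]=O`. As drawn, from left to right, this step is a cheletropic loss of sulfur dioxide from a 3-sulfolene to a diene.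

Reading from left to right, C4-S8 and C2-S8 break, and the sulfur leaves with both of its oxygens. C4-C5 rises to a double bond, C1-C2 rises to a double bond, and C5-C1 drops to a single bond. On the right, C1 still has its trimethylsilyl group and C5 still has its chlorine, while C2 and C4 are now the methylene ends of the diene.

Let us hear what a forecaster made of these structures alone. The forecaster expected one stage, with both carbon-sulfur bonds stretching through a single transition state. It reasoned that the loss of two carbon-sulfur bonds would roughly balance the gain in conjugation. The transition state should then sit centrally between reactant and product.

The forecaster reasoned that a stretching C2-S8 would put partial positive or radical character on C2 and spread it through C1 onto C5, where the chlorine lone pair could help. A stretching C4-S8 would instead place that character on C4 and C1. With the chlorine on the central carbon and the silicon on a terminus, that arrangement should be less favourable. The forecaster concluded that C2-S8 would lead and C4-S8 would follow within the same stage, on a mildly asynchronous path. The forecaster judged that the substituents would change the barrier little.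

Now we take the path from the reactant end. First we fix our terms. Unless something else is named, an energy here is an electronic energy at B3LYP-D3(BJ)/def2-SVP in the gas phase, and a barrier is counted from the minimum at the reactant end of the path. Bond orders are Wiberg bond orders in the IAO basis.

Our first stop is on the climb, and the two carbon-sulfur bonds are what we look at there. 26% into the stretch of the path in which the bonds change, the electronic energy at B3LYP-D3(BJ)/def2-SVP in the gas phase stands at 13.7 kcal/mol above the minimum at the reactant end of the path; C4-S8 is 2.00 Å long (bond order 0.61), C2-S8 is 2.11 Å long (0.55).

Next we go to the top of the path. How high is it? The calculation gives a barrier in electronic energy above the minimum at the reactant end of the path at B3LYP-D3(BJ)/def2-SVP in the gas phase that comes to 20.1 kcal/mol. Beside it we write a barrier in electronic energy above the minimum at the reactant end of the path at ωB97M-V/def2-TZVP//B3LYP-D3(BJ)/def2-SVP in the gas phase that comes to 34.9 kcal/mol. The blind forecast of 33.0 kcal/mol for the barrier in electronic energy above the minimum at the reactant end of the path at B3LYP-D3(BJ)/def2-SVP in the gas phase came out 12.9 kcal/mol too high.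

Where along the stretch does this top lie? The transition state comes at 50% of the stretch of the path in which the bonds change. As for its position, the blind forecast that the transition state would be central holds: judged by how far the bond changes have come, the transition state is central.

Now we turn to the two carbon-sulfur bonds. C2-S8 reaches half of its change at 42% of the stretch of the path in which the bonds change. C4-S8 reaches half of its change at 52% of that stretch. The blind forecast that C2-S8 would change before C4-S8 along the path has the numbers leaning in its favour: they put C2-S8 ahead, though not by enough on every measure for a firm call. The forecast that the path would run in one stage holds: the path runs in one stage.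

Past the top, we return to the same two carbon-sulfur bonds and read their lengths and bond orders once more. 74% into the stretch of the path in which the bonds change, the electronic energy at B3LYP-D3(BJ)/def2-SVP in the gas phase stands at 15.6 kcal/mol above the minimum at the reactant end of the path; C4-S8 is 2.50 Å long (bond order 0.17), C2-S8 is 2.64 Å long (0.12).

The point at 74% of that stretch is not the path's end: its energy stands 14.8 kcal/mol above the minimum at the product end of the path. The whole step carries a 0.8 kcal/mol reaction energy in electronic energy between the minima at the two ends of the path at B3LYP-D3(BJ)/def2-SVP in the gas phase. The def2-SVP basis is too small for the bonds of oxidised sulfur. On the same geometries the more reliable ωB97M-V/def2-TZVP gives this step a reaction energy of +14.9 kcal/mol.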